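Take the two molecules as drawn, `C/[N:3]=[N+:8](\C)[N-:1]C(=O)C(F)(F)F` and `C/[N:3]=[N+:8](\C)[N-:1]C(=O)OC`. What do you see? Each has a chain of three nitrogens: N3 at one end with a methyl group, N8 in the middle with a second methyl group, and N1 at the other end, joined to a carbonyl group. Both meet the same alkene, `[CH2:9]=[C:2](C#N)C#N`, which has two cyano groups on C2 and a methylene end at C9. Which bonds must change? N1-C2 forms and N3-C9 forms, while N3-N8 and C9-C2 each drop to a single bond. Look at the product, `CN1CC(C#N)(C#N)N(C(=O)C(F)(F)F)N1C`, and you count a five-membered ring.

What has been changed between the two reactions? One group, the one on N1: a trifluoroacetyl group in one member, a methoxycarbonyl group in the other. Note where it stands: directly on an atom that gains a bond.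

What would you expect from the structures alone? The forecaster reasoned that the filled orbital of the nitrogen chain would meet the empty orbital of the electron-poor alkene. It argued that anything draining electrons from the chain would raise the barrier. The forecaster thought that the oxygen of the methoxy group would temper the pull of its carbonyl on N1. The trifluoromethyl group was expected to leave the other carbonyl hungrier for electrons, and that pull should reach through the chain as far as N3. The forecaster concluded that the methoxycarbonyl member would have the lower barrier, and it put a figure on the gap between the two.

The level is ωB97M-V/def2-TZVP//B3LYP-D3(BJ)/def2-SVP in the gas phase and the energies are given in electronic energy, unless something else is named; a barrier is counted from the separated molecules. On the direction, the blind forecast that the methoxycarbonyl member would have the lower barrier holds: the barrier in electronic energy above the separated molecules at ωB97M-V/def2-TZVP//B3LYP-D3(BJ)/def2-SVP in the gas phase for the methoxycarbonyl member, 2.5 kcal/mol, is lower than that for the trifluoroacetyl member, 9.9 kcal/mol. The blind forecast of 2.5 kcal/mol for the gap by which the methoxycarbonyl member would lie below the other, both barriers taken in electronic energy above the separated molecules at ωB97M-V/def2-TZVP//B3LYP-D3(BJ)/def2-SVP in the gas phase, came out 4.9 kcal/mol too small. Set the two members side by side and the barrier in electronic energy above the separated molecules at ωB97M-V/def2-TZVP//B3LYP-D3(BJ)/def2-SVP in the gas phase of the trifluoroacetyl member lies 7.4 kcal/mol above that of the methoxycarbonyl member.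

Now go to each member's transition state. By bond order is meant the Wiberg bond order in the IAO basis, at B3LYP-D3(BJ)/def2-SVP. Where on the path does it stand? The transition state is early in both members. The changed group stands on N1, and the bond to ask about next is N1-C2. How does it compare with N3-C9? At the transition state of the trifluoroacetyl member, N3-C9 is further along than N1-C2, and N3-C9 is further along than N1-C2 at the transition state of the methoxycarbonyl member. What about the progress of each bond in numbers, and how evenly the two move? The two members are about the same in the mean share of their change in bond order that the two forming bonds have made, the share of its change in bond order that N3-C9 has made, the share of its change in bond order that N1-C2 has made and the synchronicity, all at the transition state.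

Where does the step end? The reaction energy in electronic energy between the separate, relaxed molecules of the two sides at ωB97M-V/def2-TZVP//B3LYP-D3(BJ)/def2-SVP in the gas phase for the methoxycarbonyl member, -41.2 kcal/mol, is lower than that for the trifluoroacetyl member, -37.5 kcal/mol. And what do the same two barriers look like with the method used for the geometries? The barrier in electronic energy above the separated molecules at B3LYP-D3(BJ)/def2-SVP in the gas phase for the trifluoroacetyl member, -0.1 kcal/mol, is higher than that for the methoxycarbonyl member, -5.0 kcal/mol.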